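I read the drawing first. The step is `C[Si](C)(C)[C:6](=[O:10])[CH:1]=[C:4]=[O:8].[CH:7]#[CH:2]>>C[Si](C)(C)[c:6]1[o:10][cH:7][cH:2][c:4](=[O:8])[cH:1]1`.

On the left, C6 carries the trimethylsilyl group and a double bond to O10. C6 is also joined to C1, which has one hydrogen. C1 is double-bonded to C4, and C4 is double-bonded to O8. So O10, C6, C1 and C4 make a chain of four atoms, with O10 and C4 at its ends. The trimethylsilyl group sits on C6, next to O10. C4 has no hydrogen. The other partner, `[CH:7]#[CH:2]`, has C7 and C2 joined by a triple bond, each with one hydrogen and no other group.

As drawn, from left to right, this step is a [4+2] cycloaddition of an alpha-oxoketene with an alkyne to a 4H-pyran-4-one.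

I commit to the labels. C7 pairs with O10, and C2 pairs with C4. Two bonds form: O10-C7 and C4-C2. The product `C[Si](C)(C)[c:6]1[cH:1][c:4](=[O:8])[cH:2][cH:7][o:10]1` has a six-membered ring. I check it by walking round: O10, C7, C2, C4, C1, C6, and back to O10. C6-C1 rises to a double bond. O10-C6 drops to a single bond. C1-C4 drops to a single bond. C7-C2 drops from a triple bond to a double bond. O8 stays on C4 outside the ring, C1 keeps its hydrogen, and the trimethylsilyl group stays on C6.

Now I need energies and bond orders. What follows is electronic energy at B3LYP-D3(BJ)/def2-SVP in the gas phase wherever nothing else is named, with each barrier counted from the complex of the two partners. By bond order is meant the Wiberg bond order in the IAO basis, by charge the IAO charge.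

I watch two atom pairs along the path: O10 with C7, and C4 with C2. 4% into the stretch of the path in which the bonds change, the electronic energy at B3LYP-D3(BJ)/def2-SVP in the gas phase stands at 14.0 kcal/mol above the complex of the two partners; O10-C7 is 2.36 Å long (bond order 0.06), C4-C2 is 2.46 Å long (0.09).

Where does the transition state lie? The transition state lies at 30% of the stretch of the path in which the bonds change.

How high is it? The climb comes out as a barrier of 19.4 kcal/mol in electronic energy above the complex of the two partners at B3LYP-D3(BJ)/def2-SVP in the gas phase. Beside it stands a barrier of 25.4 kcal/mol in electronic energy above the complex of the two partners at ωB97M-V/def2-TZVP//B3LYP-D3(BJ)/def2-SVP in the gas phase.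

How far have the two forming bonds changed at that saddle point? The two forming bonds have made 22% of their change in bond order at the transition state, on average: by that measure (under 40% early, over 60% late) it is early; where it lies on the way, in per cent of the stretch, is another measure.

The path runs in one stage.

I move on along the same path and look again at O10-C7 and C4-C2. 48% into the stretch of the path in which the bonds change, the electronic energy at B3LYP-D3(BJ)/def2-SVP in the gas phase stands at 13.3 kcal/mol above the complex of the two partners; O10-C7 is 2.02 Å long (bond order 0.44), C4-C2 is 1.93 Å long (0.56). At 48% of that stretch the path is not yet at its end: the energy there lies 76.3 kcal/mol above the minimum at the product end of the path. The calculation gives a reaction energy of -63.0 kcal/mol in electronic energy between the minima at the two ends of the path at B3LYP-D3(BJ)/def2-SVP in the gas phase.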